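What could the forecaster see? It had the structures, the two bonds that change, the level and the medium. It had no number from the calculation. I begin with the same drawing.

`C1CCCN1[C@@H]1[C@@H]2CN(Cc3ccccc3)[C@H](CCC1)C[N:7]2Cc1ccc(cc1)OC.c1cc(ccc1F)[CH2:2][Br:9]>>COc1ccc(C[N@+:7]2([CH2:2]c3ccc(F)cc3)C[C@H]3CCC[C@H](N4CCCC4)[C@@H]2CN3Cc2ccccc2)cc1.[Br-:9]`

What happens here is a displacement of halide from an alkyl halide by a tertiary amine.

In the substrate, N7 is a ring nitrogen carrying a para-methoxybenzyl group. In the fluorobenzyl bromide, C2 is the methylene carbon between the ring and Br9. N7-C2 forms. C2-Br9 breaks. Two neutral molecules go in, and a quaternary ammonium cation and a bromide anion come out.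

Now the forecast. The forecaster reasoned that nothing around the molecules would stabilise the growing separation of charge. It expected the carbon-bromine bond to be well stretched before the new bond was complete. The forecaster judged that a benzylic carbon would permit a loose transition state. It thought the ring framework around N7 would raise the barrier somewhat. It expected that framework to keep the forming bond relatively long. The forecaster reasoned that joining two molecules into one would cost much translational and rotational entropy. It expected this cost to stand on top of the electronic barrier.

That is the forecast. I turn to the numbers.

The origin of coordinates and energies is OrbMol v2, a neural network potential. The measure is gas-phase free energy (low modes after Grimme, 298 K, 1 atm), from the separate molecules, unless said otherwise.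

How high is the step? The calculation puts a 32.5 kcal/mol barrier on it. The blind guess of 29.0 kcal/mol for the barrier lay 3.5 kcal/mol too low. The path was traced from one initial conformer.

Next I look at the transition state itself. Charges and Wiberg bond orders were taken from GFN2-xTB. I take the two partners one at a time. The substrate has given up charge at the saddle point, and the fluorobenzyl bromide has taken up charge at the saddle point. The attack on C2 comes in with an angle N7-C2-Br9 of 159° in the transition state. The computed structure shows a bond order of 0.36 for N7-C2 in the transition state and a bond order of 0.43 for C2-Br9.

Now the forming bond. I take N7-C2 measuring 1.55 Å in the path's last minimum as my reference. Beside it stands N7-C2 measuring 2.01 Å at the saddle point. The guess of 2.10 Å for N7-C2 lay 0.09 Å too long.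

The breaking bond remains. My reference here is C2-Br9 measuring 1.96 Å at the reactant end of the path. Then comes C2-Br9 measuring 2.62 Å at the saddle point. The guess of 2.50 Å for C2-Br9 ended up 0.12 Å too short. The potential aims to copy ωB97M-V with def2-TZVPD.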